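`C[N:8]1N[C:5](=O)[C@H:4](C)[C@@H:1]1O`

Student: How high is the barrier when this five-membered ring throws out its two-carbon piece, and what does the transition state look like?

Tutor: Let me begin where a forecaster began who saw only the drawn structures. The forecaster pictured a ring contraction with loss of a two-carbon fragment. It reasoned that the hydroxyl group on C1 and the methyl group on C4 would do something for the emerging enol. It thought that this help could not pay for the three-membered ring being built next to a carbonyl group. From that the forecaster expected a very high barrier, of the kind it associated with fragmentations that build an unfavourable small ring. The forecaster reasoned that a product side of such high energy should pull the transition state toward the products. It therefore expected C1-N8 to be stretched a long way toward cleavage at that point, and it expected N8-C5 to have come in a good part of the way from its starting distance across the ring.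

Now read the structures yourself. The reactant is `C[N:8]1N[C:5](=O)[C@H:4](C)[C@@H:1]1O`, a ring of five atoms in which N8 carries a methyl group, C1 a hydroxyl group and C4 a methyl group. The products are the enol `C/[CH:4]=[CH:1]\O` and the three-membered ring `C[N:8]1N[C:5]1=O`. To get there, C1-N8 breaks, C4-C5 breaks, and N8-C5 forms. The atoms C1, C4, C5 and N8 make up the ring of four reacting atoms at the saddle point.

Take the geometry next, bond by bond. C1-N8 starts as an ordinary ring bond, and the optimised structures have C1-N8 at 1.48 Å at the reactant end of the path and C1-N8 at 2.25 Å at the transition state. On this distance, the forecast of 2.15 Å for C1-N8 came out 0.10 Å too short, which counts as a hit. The closing contact across the ring comes next: the saddle point shows N8-C5 at 1.53 Å, to be set beside N8-C5 at 1.37 Å at the product end of the path. The blind forecast of 1.85 Å for N8-C5 at the transition state came out 0.32 Å too long. The remaining breaking bond is found with C4-C5 at 1.54 Å at the reactant end of the path and C4-C5 at 1.77 Å at the transition state.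

Lengths alone do not tell how far each bond has come, and for that we turn to bond orders. A word on definitions: bond orders are Wiberg bond orders in the IAO basis and charges are IAO charges, at B3LYP-D3(BJ)/def2-SVP. By that measure C1-N8 has made 79% of its change in bond order at the transition state, and N8-C5 has made 73% of its change in bond order. For the carbon-carbon bond to the carbonyl group, C4-C5 has made 36% of its change in bond order. The link inside the departing fragment appears as C1-C4 with a bond order of 1.24. Over the whole set, on average the three forming and breaking bonds stand at 63% of their change in bond order. As to where the saddle point lies between the two ends, the blind forecast that the transition state would be late holds: the transition state is late.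

The vibration that carries the molecule over the top is a single imaginary frequency of 456i cm-1, and in it C4-C5 makes up 64% of the stretching of the three forming and breaking bonds in the imaginary mode.

That leaves your question about the height. The convention comes ahead of the number: energies are given in electronic energy at ωB97M-V/def2-TZVP//B3LYP-D3(BJ)/def2-SVP in the gas phase, unless something else is named, and a barrier is counted from the minimum at the reactant end of the path. The climb comes out as a 92.3 kcal/mol barrier in electronic energy above the minimum at the reactant end of the path at ωB97M-V/def2-TZVP//B3LYP-D3(BJ)/def2-SVP in the gas phase. Set against that number, the blind forecast of 62.0 kcal/mol for the barrier in electronic energy above the minimum at the reactant end of the path at ωB97M-V/def2-TZVP//B3LYP-D3(BJ)/def2-SVP in the gas phase came out 30.3 kcal/mol too low.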